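Drawn structures first: `c1cc(ccc1)[CH2:5]/[N+:7](=C1/c2c(cccc2)N(C1=O)C)[O-].[O:3][N:8]1C(c2c(cccc2)C1=O)=O>>c1ccccc1[CH:5]/[N+:7](=C1/c2c(cccc2)N(C)C1=O)[O-].O=C1c2c(cccc2)C([N:8]1[OH:3])=O`. On the left, the substrate has a carbon C5 that bears H5 and a phenyl ring and is joined to N7. N7 carries a formal positive charge and an oxygen with a formal negative charge. N7 is double-bonded to a carbon of a five-membered ring, and that ring also holds an amide carbonyl and a methyl-bearing nitrogen and is fused to a benzene ring. The phthalimide oxyl has its radical on O3, which sits on N8, and N8 stands between two carbonyl groups. On the right, the former H5 sits on O3, and C5 is a radical carbon with its phenyl ring and one hydrogen. The C5-H5 bond breaks and the H5-O3 bond forms.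

In kind, the step is a hydrogen atom transfer to the phthalimide N-oxyl radical.

The forecaster saw the drawings, the bonds that change, the method and what was asked, and no number. The forecaster reasoned that the phenyl ring would delocalise the developing radical at C5, and that N7 would extend this into its oxygen and the framework beyond, but it was mistaken about the oxygen, since this allyl-type radical spreads to the carbon beyond N7 rather than into a group on the middle atom. The forecaster judged C5-H5 to be clearly weaker than an ordinary benzylic bond. It argued that the two carbonyl groups on N8 would make the oxyl electrophilic and reactive. The forecaster expected some charge transfer to stabilise the transition state, on the mistaken premise that the electron-poor oxyl would take hydrogen from a carbon next to an electron-rich oxygen; in fact the formally positive N7 stands between C5 and that oxygen. The forecaster assumed modest barriers for this oxyl with simple benzylic hydrogens, and it expected the extra stabilisation to bring the electronic barrier down further. It concluded with one figure for the free energy barrier. For the geometry, the forecaster assumed oxygen-hydrogen bonds to be intrinsically shorter than carbon-hydrogen bonds, so it expected the two partial bonds to be nearly equal. It guessed C5-H5 to be the longer of the two.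

The zero is the partners' complex, with gas-phase free energy (low modes treated after Grimme, 1 atm and 298 K). Both energies and geometries are those of the neural network potential OrbMol v2. The potential imitates ωB97M-V with def2-TZVPD. Electronic energies were corrected by a small network taught on similar steps at the potential's target DFT level.

How high is the step? The calculation arrives at a barrier that comes to 24.2 kcal/mol. The blind guess of 11.0 kcal/mol for the barrier lies 13.2 kcal/mol under the calculated value. Next comes a -6.3 kcal/mol reaction energy between the two end minima, with the products together as one complex. The start is one located arrangement of the partners, in one conformer, which need not be the lowest.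

Now the geometry, with the heavy-atom bonds beside the moving hydrogen. For N7-C5, the three structures show N7-C5 of length 1.49 Å at the reactant end, N7-C5 at 1.43 Å at the saddle and N7-C5 at 1.32 Å at the product end. For N8-O3, they show N8-O3 of length 1.25 Å in the path's first minimum, N8-O3 at 1.31 Å in the transition structure and N8-O3 at 1.36 Å at the product end.

Then the bond that breaks: the optimised structures have a C5-H5 separation of 1.09 Å at the start of the path and C5-H5 at 1.32 Å in the transition state. The guess of 1.27 Å for C5-H5 is 0.05 Å shorter than the calculated value.

Last, the bond that forms. The product has H5-O3 of length 0.99 Å at the product end of the path. The saddle point has H5-O3 measuring 1.22 Å. The forecast of 1.25 Å for H5-O3 is 0.03 Å longer than the calculated value. A hydrogen bond that is not drawn joins the former H5 to an oxygen (one bond from N7) at the end. Thermal terms come from the potential without the correction.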